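`CC[C@@H]1[C@@H](C=O)[C@H:3]2[N:9]=[N:7][C@:6]1(C)[N:1]=[N:8]2`

C6 carries a methyl group and C3 carries a single hydrogen, and these two carbons are the bridgeheads of a small cage. The ring carbon bonded to C6 bears an ethyl group, the ring carbon bonded to C3 bears a formyl group, and those two substituted carbons are bonded to each other. That carbon pair is one of three bridges between C3 and C6. The other two bridges are pairs of nitrogens joined by double bonds: N9 and N7 in one, N1 and N8 in the other. Any two bridges and the two bridgeheads make a six-membered ring. So N9 is bonded to C3, N7 to C6, N1 to C6 and N8 to C3. The arrow shows what becomes of all this: `CC[C@@H]1[C@@H](C=O)[C@H:3]2[N:9]=[N:7][C@:6]1(C)[N:1]=[N:8]2>>CC[C@@H]1[C@@H](C=O)[CH:3]=[N:9][N:7]=[C:6]1C.[N:8]#[N:1]`.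

The small molecule on the right, `[N:8]#[N:1]`, holds N1 and N8, so one nitrogen bridge leaves the cage whole. Two bonds break: C6-N1 and N8-C3. N1-N8 rises to a triple bond. On the bridge that stays, C6-N7 rises to a double bond, C3-N9 rises to a double bond and N9-N7 drops to a single bond. No bond forms between atoms that were apart. What remains is `CC[C@H]1[C:6](C)=[N:7][N:9]=[CH:3][C@@H]1C=O`, with the chain C3, N9, N7, C6 running double, single, double. Its ring closes through the carbons with the ethyl and formyl groups, and the bonds at those two carbons stay as drawn. The methyl group stays on C6 and the hydrogen stays on C3. How high is the barrier to losing that nitrogen bridge?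

Energies are electronic, at B3LYP-D3(BJ)/def2-SVP; the barrier is counted from the minimum at the reactant end of the path; each number in a solvent rests on single points at the gas-phase geometries and is set against the gas phase; 0.5 kcal/mol or less counts as about the same. For this loss of nitrogen the calculation finds a barrier of 9.7 kcal/mol in the gas phase. For acetonitrile, the conductor-like model raises the barrier by 0.1 kcal/mol; SMD raises it by 0.5 kcal/mol: both count as about the same as in the gas phase. For toluene, the conductor-like model raises the barrier by 0.1 kcal/mol; SMD raises it by 0.3 kcal/mol: both count as about the same as in the gas phase. In the conductor-like model the barrier comes out about the same in acetonitrile and in toluene: 0.0 kcal/mol apart. The charges are IAO charges. The labelled atoms are C3, C6, N1, N7, N8 and N9 as drawn: C6-N1 and N8-C3 break, C6-N7 and C3-N9 rise to double bonds, N1-N8 rises to a triple bond and N9-N7 drops to a single bond. The labelled atoms bear about as much charge, whatever its sign, at the transition state as at the reactant end of the path. Take 100 steps computed alike whose labelled atoms bear about as much charge, signs aside, at the transition state: acetonitrile in the conductor-like model lowers the barrier in 51 of them, leaves it about the same in 33 and raises it in 16; this step is among the 33 with about the same barrier; in SMD acetonitrile leaves this step's barrier about the same.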